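Look at the reaction as drawn: `CC/[CH:8]=[N+:1](/C)[O-:6].FC(F)(F)[N:9]=[CH2:2]>>CC[C@@H:8]1[N:1](C)[O:6][CH2:2][N:9]1C(F)(F)F`. What sits on the reacting atoms? C8 carries an ethyl group and one hydrogen, N1 carries a methyl group and the positive formal charge, and O6 carries the negative formal charge. On the other partner, N9 carries the trifluoromethyl group, and C2 is a methylene end.

As drawn, from left to right, this step is a 1,3-dipolar cycloaddition of a nitrone to an imine.

Which bonds change? Two bonds form, C8-N9 and O6-C2. C8-N1 drops to a single bond, and N9-C2 drops to a single bond. The product, `CC[C@@H]1N(C)OCN1C(F)(F)F`, is a ring of five atoms.

Now you want the barrier. But there is one saddle point and several ways of quoting its height, so ask two things. Which kind of energy do you take? And from where do you count?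

Fix the convention first: energies are given in electronic energy at ωB97M-V/def2-TZVP//B3LYP-D3(BJ)/def2-SVP in the gas phase and a barrier is counted from the separated molecules, unless something else is named. On that footing you have a 6.0 kcal/mol barrier at ωB97M-V/def2-TZVP//B3LYP-D3(BJ)/def2-SVP in the gas phase, in electronic energy, above the separated molecules.

Now walk along the kinds of energy, one at a time. Zero-point energy is the first stop, with a 7.6 kcal/mol barrier at ωB97M-V/def2-TZVP//B3LYP-D3(BJ)/def2-SVP in the gas phase, in electronic energy with zero-point energy, above the separated molecules. What about enthalpy? The enthalpy of activation is the difference in enthalpy between the transition state and the starting molecules, meaning electronic energy plus the zero-point and thermal terms. Next comes a 7.0 kcal/mol barrier at ωB97M-V/def2-TZVP//B3LYP-D3(BJ)/def2-SVP in the gas phase, in enthalpy, above the separated molecules.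

And free energy? The calculation arrives at a 20.8 kcal/mol barrier at ωB97M-V/def2-TZVP//B3LYP-D3(BJ)/def2-SVP in the gas phase, in free energy (harmonic, 1 atm), above the separated molecules. Treat the low modes differently and you have a 21.3 kcal/mol barrier at ωB97M-V/def2-TZVP//B3LYP-D3(BJ)/def2-SVP in the gas phase, in free energy (low modes after Grimme, 1 atm), above the separated molecules. The standard state is the last setting to change. The harmonic treatment then comes to an 18.9 kcal/mol barrier at ωB97M-V/def2-TZVP//B3LYP-D3(BJ)/def2-SVP in the gas phase, in free energy (harmonic, 1 M), above the separated molecules. The treatment of the low modes comes to a 19.4 kcal/mol barrier at ωB97M-V/def2-TZVP//B3LYP-D3(BJ)/def2-SVP in the gas phase, in free energy (low modes after Grimme, 1 M), above the separated molecules.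

Until now you have counted from the separated molecules. What about the complex that the two partners form? From that minimum you get a 14.7 kcal/mol barrier at ωB97M-V/def2-TZVP//B3LYP-D3(BJ)/def2-SVP in the gas phase, in electronic energy, above the complex of the two partners. The free energy has its own count from there, a 16.9 kcal/mol barrier at ωB97M-V/def2-TZVP//B3LYP-D3(BJ)/def2-SVP in the gas phase, in free energy (low modes after Grimme, 1 M), above the complex of the two partners.

How far apart do the two zeros lie? Counted from the complex of the two partners the barrier in electronic energy at B3LYP-D3(BJ)/def2-SVP in the gas phase is 12.0 kcal/mol higher than counted from the separated molecules. One caution: in a basis of this size each partner borrows the other's basis functions once the two are close, which lowers the complex and the transition state by a few kcal/mol against the separated molecules (basis-set superposition).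

Where does the step lead? The step has a reaction energy of -20.1 kcal/mol at ωB97M-V/def2-TZVP//B3LYP-D3(BJ)/def2-SVP in the gas phase, in electronic energy, between the minima at the two ends of the path. The path also shows a reaction energy of -15.2 kcal/mol at B3LYP-D3(BJ)/def2-SVP in the gas phase, in electronic energy, between the minima at the two ends of the path. The transition state computed for this step is the exo one.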